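`C1CC1[C:4]([CH:5]=[CH2:6])=[CH2:1].C=C[CH:9]=[O:2]`

Before any barrier is quoted, what actually changes? Six atoms form the ring at the transition state: C1, C4, C5 and C6 of the diene `C1CC1[C:4]([CH:5]=[CH2:6])=[CH2:1]`, and C9 and O2 of the aldehyde `C=C[CH:9]=[O:2]`. Two bonds form, C6-C9 and C1-O2. C5-C4 rises to a double bond. C6-C5 drops to a single bond, C4-C1 drops to a single bond, and C9-O2 drops to a single bond. What remains is the six-membered oxygen heterocycle `C=C[C@@H:9]1[CH2:6][CH:5]=[C:4](C2CC2)[CH2:1][O:2]1`, which keeps the cyclopropyl group on C4 and the vinyl group on C9. The calculation located the saddle point in its exo shape.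

How high is the climb? A number means nothing until its terms are fixed, and the terms are these: unless something else is named, an energy here is an electronic energy at ωB97M-V/def2-TZVP on geometries from B3LYP-D3(BJ)/def2-SVP in the gas phase, and a barrier is counted from the separated molecules. On those terms the computed saddle point shows a barrier in electronic energy above the separated molecules at ωB97M-V/def2-TZVP//B3LYP-D3(BJ)/def2-SVP in the gas phase that comes to 28.8 kcal/mol.

From where else can the count start? The same saddle point also has a barrier in electronic energy above the complex of the two partners at ωB97M-V/def2-TZVP//B3LYP-D3(BJ)/def2-SVP in the gas phase that comes to 30.7 kcal/mol. How far apart do the two zeros lie at the level that gave the geometries? There, counted from the complex of the two partners the barrier in electronic energy at B3LYP-D3(BJ)/def2-SVP in the gas phase is 3.5 kcal/mol higher than counted from the separated molecules. One caution: in a basis of this size each partner borrows the other's basis functions once the two are close, which lowers the complex and the transition state by a few kcal/mol against the separated molecules (basis-set superposition).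

What do other levels make of the same geometries? Side by side, keeping the structures of the saddle point and of the minima on both sides as B3LYP-D3(BJ)/def2-SVP gave them, the barrier in electronic energy above the separated molecules in the gas phase is 22.8 kcal/mol at B3LYP-D3(BJ)/def2-SVP, 29.1 kcal/mol at B3LYP/6-31G(d), 22.3 kcal/mol at B3LYP-D3(BJ)/6-31G(d), 27.5 kcal/mol at M06-2X/6-311+G(d,p) and 28.8 kcal/mol at ωB97M-V/def2-TZVP. How does each stand against the geometry's own level? For the first of them, going from B3LYP-D3(BJ)/def2-SVP to B3LYP/6-31G(d)//B3LYP-D3(BJ)/def2-SVP, in electronic energy in the gas phase, raises the barrier, counted from the separated molecules, by 6.4 kcal/mol. With the correction kept in and only the basis exchanged, going from B3LYP-D3(BJ)/def2-SVP to B3LYP-D3(BJ)/6-31G(d)//B3LYP-D3(BJ)/def2-SVP, in electronic energy in the gas phase, moves the barrier, counted from the separated molecules, by 0.5 kcal/mol, which counts as about the same. For the third, going from B3LYP-D3(BJ)/def2-SVP to M06-2X/6-311+G(d,p)//B3LYP-D3(BJ)/def2-SVP, in electronic energy in the gas phase, raises the barrier, counted from the separated molecules, by 4.7 kcal/mol.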